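Start with what sits at the reacting atoms in the drawing: `CC1(C)[CH:5]=[CH:9][CH:6]=[CH:8]1.C[C:7](c1ccccc1)=[S:2]>>CC1(C)[C@H:5]2[CH:9]=[CH:6][C@@H:8]1[S:2][C@@:7]2(C)c1ccccc1`. The step drawn here, read from left to right, is a hetero-Diels-Alder reaction of a diene with a thiocarbonyl compound. The diene `CC1(C)[CH:5]=[CH:9][CH:6]=[CH:8]1` is a five-membered carbon ring whose one saturated ring carbon carries two methyl groups. That carbon stands directly next to C5 and C8, the two ends of the diene, and each of these ends has one hydrogen. The inner carbons, C9 and C6, carry one hydrogen each. The partner `C[C:7](=[S:2])c1ccccc1` is thioacetophenone: C7 is double-bonded to the sulfur S2, carries a methyl group and a phenyl ring, and has no hydrogen. Two bonds form: C5-C7 joins carbon to carbon, and C8-S2 joins carbon to sulfur. The thiocarbonyl bond C7-S2 drops to a single bond. Inside the diene, C5-C9 drops to a single bond, C6-C8 drops to a single bond, and C9-C6 rises to a double bond. At the saddle point the reacting atoms form a ring of six, and the arrangement is exo, with phenyl as the reference group. The product is a bridged bicycle in which C7 and S2 are a new bridge between C5 and C8. C7 now bears S2, C5, methyl and phenyl, and S2 has two carbon neighbours. The two barriers told here count from the separated molecules; in this class two molecules meet at the saddle point; all at B3LYP-D3(BJ)/def2-SVP in the gas phase, the geometries and harmonic frequencies too. Zero-point energy is what a molecule's vibrations keep at absolute zero; a barrier takes in its change from starting point to saddle point. The correction of +1.4 kcal/mol carries this step's electronic barrier, 9.0 kcal/mol, to the barrier with zero-point energy, 10.4 kcal/mol. A median correction of +1.4 kcal/mol comes from 148 counted steps of the class; the range +0.9 kcal/mol to +1.8 kcal/mol covers four of five; the step told here lies inside that range. To estimate a further step of this class, add 1.4 kcal/mol to its electronic barrier and expect to be within 0.5 kcal/mol, as for at least four in five counted steps. Checked on this step itself: 10.4 kcal/mol from the rule, 10.4 kcal/mol from the calculation, a distance of 0.0 kcal/mol, inside the margin.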